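`O=[c:9]1[o:6][n:7][c:2](-[c:3]2ccccc2F)[o:4]1>>O=[C:9]=[O:6].Fc1cccc[c:3]1[N:7]=[C:2]=[O:4]`

`COc1cc[c:3](-[c:2]2[n:7][o:6][c:9](=O)[o:4]2)cc1>>COc1cc[c:3]([N:7]=[C:2]=[O:4])cc1.O=[C:9]=[O:6]`

Read from left to right, both reactions drawn here are of one class: each is a loss of carbon dioxide from a dioxazolone to an isocyanate (the Lossen type).

The 2-fluorophenyl member and the 4-methoxyphenyl member share the same dioxazolone, a ring of five atoms that bears a carbonyl oxygen outside the ring. Its atoms run C2, N7, O6, C9, O4 and back to C2, with the carbonyl oxygen on C9 and a benzene ring attached to C2 through its carbon C3. In both reactions three bonds break and one forms. C3-C2 breaks, N7-O6 breaks, and C9-O4 breaks. The new bond C3-N7 forms, so the benzene ring ends up on N7. C2-O4 rises to a double bond, and O6-C9 rises to a double bond. One product is carbon dioxide, built from C9, O6 and the carbonyl oxygen of the ring. The other is the isocyanate, in which the chain N7, C2, O4 stands on C3. The one group that is changed is the substituent on the benzene ring. In the 2-fluorophenyl member a fluorine atom stands on the ring carbon next to C3, an atom that forms one bond and breaks another. In the 4-methoxyphenyl member a methoxy group stands on the ring carbon opposite C3, three bonds away from it.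

A gap is called only where it is larger than 1.0 kcal/mol; one set of geometries, from the gas phase, serves both media; both members' barriers are counted from the reactant at its lowest located minimum; every barrier below is an electronic energy at B3LYP-D3(BJ)/def2-SVP. In the gas phase, the 2-fluorophenyl member has a barrier of 40.4 kcal/mol and the 4-methoxyphenyl member one of 41.5 kcal/mol; the 2-fluorophenyl member's is the lower by 1.1 kcal/mol. In a conductor-like polarizable continuum model of toluene one finds a barrier of 40.5 kcal/mol for the 2-fluorophenyl member and of 40.5 kcal/mol for the 4-methoxyphenyl member; to the tenth there is no gap: too close to call. Set against the gas phase, the conductor-like model of toluene moves the 2-fluorophenyl member's barrier by +0.1 kcal/mol and the 4-methoxyphenyl member's by -1.0 kcal/mol; taken as the 4-methoxyphenyl member's barrier less the 2-fluorophenyl member's, the gap is +1.1 kcal/mol in the gas phase and 0.0 kcal/mol in the conductor-like model of toluene, a move of 1.1 kcal/mol. Across 269 counted pairs of 190 reactions in this class, a single barrier moves by a median of 0.4 kcal/mol, the gap of a pair by a median of 0.2 kcal/mol, signs left aside; eight of ten gaps stay within 0.5 kcal/mol; the order that is called in the gas phase, in 63 pairs, stands in the conductor-like model of toluene in 54, is turned round in none and is too close to call in 9; this pair is one of those counted. As for a further pair of this class, the gap in the conductor-like model of toluene is usually found within 0.5 kcal/mol of the gap in the gas phase; the barriers themselves move at least twice as far: 0.4 kcal/mol in the median against 0.2 kcal/mol; none of these numbers says how accurate the continuum model is. This pair's gap moves by 1.1 kcal/mol, beyond the allowance of 0.5 kcal/mol; the 2-fluorophenyl member has the lower barrier in the gas phase; in the conductor-like model of toluene the two are too close to call.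

How often such an estimate holds was counted on some computed cases of the class; for further cases it may hold less often.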